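Groups at the reacting atoms, straight from the drawing: `CS[C:3](=[S:6])[O:4][c:2]1ccccc1C(F)(F)F>>CS[C:3]([S:6][c:2]1ccccc1C(F)(F)F)=[O:4]`. As drawn, from left to right, this step is a 1,3 shift of an aryl group from oxygen to sulfur in O-aryl thiono compounds.

The left-hand molecule, `CS[C:3](=[S:6])[O:4][c:2]1ccccc1C(F)(F)F`, is built around C3, which has three neighbours: a methylthio group, S6 by a double bond, and O4 by a single bond. O4 is the bridge to the arene, two-coordinate, joined to C3 on one side and to the ring carbon C2 on the other. C2 belongs to a benzene ring and bears no hydrogen. One ring neighbour of C2 carries a trifluoromethyl group, which places that group ortho to O4; the other ring neighbour carries a hydrogen. S6 is terminal in the reactant, bonded to C3 alone. S6 and C2 are three bonds apart along the chain through C3 and O4. Every atom is drawn without a formal charge, on both sides of the arrow.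

Now the changes. C2-S6 forms and C2-O4 breaks, which trades the oxygen on the ring carbon for sulfur. O4-C3 rises to a double bond, and C3-S6 drops to a single bond. The product, `CS[C:3](=[O:4])[S:6][c:2]1ccccc1C(F)(F)F`, has S6 as the new two-coordinate bridge between C3 and C2, and O4 as a terminal carbonyl oxygen on C3.

Both barriers count from the reactant at its lowest located minimum, at B3LYP-D3(BJ)/def2-SVP, with geometries and harmonic frequencies of that level, as an ideal gas at 298.15 K and 1 atm; in this class one molecule passes through the saddle point. A Gibbs free energy of activation adds to the electronic barrier the changes in zero-point energy, thermal enthalpy and, times minus the temperature, entropy. A barrier of 39.1 kcal/mol in free energy stands beside this step's electronic barrier of 40.2 kcal/mol: the correction is -1.1 kcal/mol. 253 steps of the class are counted: their median correction is -1.1 kcal/mol, and four of five run from -1.8 kcal/mol to -0.4 kcal/mol; this step's correction lies inside that range. With 1.1 kcal/mol taken off, the electronic barrier met the barrier in free energy within 0.7 kcal/mol in at least four of five counted steps; the same serves for a further step of the class. Checked on this step itself: 39.1 kcal/mol from the rule, 39.1 kcal/mol from the calculation, a distance of 0.0 kcal/mol, inside the margin.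

How often such an estimate holds was counted on some computed cases of the class; for further cases it may hold less often.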